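What happens to the bonds in `C/[N:7]=[C:2](\N)[O:8][C:6](C)(C)C>>C[N:7]([C:2](N)=[O:8])[C:6](C)(C)C`, and what should I keep in mind when I read its barrier?

The bond to be made is C6-N7, and the bond to be broken is C6-O8. This step is classed by the bonds that change in it: a carbon-nitrogen bond forms, a carbon-oxygen bond breaks, a carbon-oxygen single bond becomes a double bond and a carbon-nitrogen double bond becomes a single bond; the other members are steps that start from one molecule, taken from two public data sets and computed anew, that share this pattern. In the steps of one class the same bonds change and the same ones share an atom; the members have at most 9 non-hydrogen atoms.

Start with the reactant, an open-chain isourea. C2 carries three heteroatoms: an amino group by a single bond, N7 by a double bond and O8 by a single bond. The amino group has two hydrogens on its nitrogen. N7 has no hydrogen and bears a methyl group. O8 links C2 to C6, the quaternary carbon of a tert-butyl group, which has three methyl groups and O8 as its four neighbours. This one molecule is also the whole of the starting material, with no partner. The tert-butyl group changes its place: C6 passes from O8 to N7, and both of these atoms are neighbours of C2. At the saddle point the reacting atoms C6, N7, C2 and O8 form a ring of four atoms. The product is a urea: C2-O8 rises to a double bond, C2-N7 drops to a single bond, and N7 now bears three carbons, namely C2, C6 and its methyl group.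

One level throughout, B3LYP-D3(BJ)/def2-SVP, gas phase, geometries and harmonic frequencies included; in this class one molecule passes through the saddle point; each barrier is taken from the minimum at the reactant end of the path. Zero-point energy is what a molecule's vibrations keep at absolute zero; a barrier takes in its change from starting point to saddle point. With zero-point energy the barrier of this step reads 48.2 kcal/mol, in electronic energy 50.1 kcal/mol: they differ by the correction, -1.9 kcal/mol. -2.1 kcal/mol is the median correction over 46 of the class's steps, and -3.1 kcal/mol to -1.1 kcal/mol holds four in five of them; the step told here lies inside that range. An estimate for a further step of the class: its electronic barrier with 2.1 kcal/mol taken off, give or take 1.0 kcal/mol; at least four counted steps in five bear that out. Checked on this step itself: 48.0 kcal/mol from the rule, 48.2 kcal/mol from the calculation, a distance of 0.2 kcal/mol, inside the margin.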